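`[cH:4]1c(OC)c(OC)cc2n[c:10](-[c:7]3nccs3)[n:6]([c:8]12)-[c:2]1[c:1]([CH3:5])cc2c(nc(nc2N)N)[cH:9]1`

The rings first: a benzimidazole, with methoxy groups on its benzene ring and a thiazole on C10, hangs by its nitrogen N6 from C2 of a quinazoline that carries amino groups on its pyrimidine ring and a methyl group on C1. Here is the whole molecule: `[cH:4]1c(OC)c(OC)cc2n[c:10](-[c:7]3nccs3)[n:6]([c:8]12)-[c:2]1[c:1]([CH3:5])cc2c(nc(nc2N)N)[cH:9]1`. No bond forms or breaks, and start and end are drawn alike; the moving part is N6-C2, the bond joining the ring systems. You asked what it costs to carry these ring systems past each other about that bond, and the thiazole, held by C10-C7, rides along on that journey. The step is a turn about the bond linking two aromatic rings, by way of the flat form. Next to the axis, C8 belongs to a fused ring, C10 bears an aryl ring, C9 bears a hydrogen and C1 bears a methyl group. In the flat form C10 lines up with C9, and C8 with C1. The energies and coordinates were computed with OrbMol v2 (a neural network potential).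

A forecaster looked at the drawing and the motion alone. It reasoned that with groups on both sides of the bond, crowding beat any conjugation across it, and it put the start a little off a right angle, tilted by the inequality of the methyl group and the thiazole. It judged this passage the easier of the flat ones, as the largest groups lay on opposite sides, the methyl group meeting H4 and the thiazole on C10 meeting H9. It reckoned that the outward splay of substituents on the five-membered ring relieved part of the load. It let the thiazole turn edge-on as it went by H9, at little loss of conjugation with the fused ring, and it let the methyl group rotate and bend away from H4 while N6-C2 stretched and the rings buckled. It took the methyl contact with H4 as the main cost, with the thiazole contact on top, and committed to a moderately high barrier.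

Now the calculation. The potential aims to copy ωB97M-V/def2-TZVPD. The twist of one ring against the other goes from about 80° in the first minimum to 11° in the transition structure and to about 75° in the second minimum. On the twist at the start the forecaster gave 78°, which is about 2° too narrow. The torsion C10-N6-C2-C1 measures -174° at the saddle. Next, the contacts on each flank of the bond. Where C10 passes C9, C7···H9 closes to 2.12 Å in the transition structure. Where C8 passes C1, the nearest approach is H4···H5 at 1.86 Å. Then the bond itself and the angle beside it. At the saddle point N6-C2 reads 1.45 Å; it is 1.43 Å in the first minimum and 1.43 Å in the second minimum. The angle C8-N6-C2 is 124° in the first minimum, 131° at the saddle point and 125° in the second minimum. C10-C7 turns as well on the way.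

Now the energy, the thing you asked about. Gas-phase electronic energy is meant, measured from the starting form, if nothing else is said. The passage costs a barrier of 32.7 kcal/mol in electronic energy. The path began from a single starting conformer. For the barrier in electronic energy the guess came to 17.0 kcal/mol, 15.7 kcal/mol too low. The second minimum sits 5.0 kcal/mol above the first in electronic energy. That leaves a barrier of 27.7 kcal/mol in electronic energy for the way back. The same passage carries a free energy barrier of 34.7 kcal/mol at 298 K (low modes treated after Grimme). In free energy at 298 K the end lies at 4.7 kcal/mol against the start. Only this passage was computed, not the one that brings C10 past C1.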